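Notes to self, reading the drawing first. In `Br[C:5]([CH:8]=[CH2:4])=[CH2:6]` the bromine sits on C5, next to the methylene end C6, and C8 links C5 to the other methylene end, C4. In `COC(=O)[C:9](CO)=[CH2:3]` C9 bears an ester group and a hydroxymethyl group, while C3 is a bare methylene end. The whole step as drawn: `Br[C:5]([CH:8]=[CH2:4])=[CH2:6].COC(=O)[C:9](CO)=[CH2:3]>>COC(=O)[C@@:9]1(CO)[CH2:4][CH:8]=[C:5](Br)[CH2:6][CH2:3]1`. As drawn, from left to right, this step is a Diels-Alder reaction. C4-C9 forms and C6-C3 forms. C8-C5 rises to a double bond, while C4-C8, C5-C6 and C9-C3 each drop to a single bond. The product is a six-membered ring. C9 ends up as a quaternary centre bearing the ester and the hydroxymethyl group, and the bromine stays on C5. The transition state here is exo, with the ester carbonyl group s-cis to the C9-C3 double bond, and its reacting atoms form a ring of six atoms.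

The forecaster reasoned that the ester on C9 would draw electron density from the dienophile and speed the reaction. It also expected the hydroxymethyl group to raise the barrier somewhat since C9 would become a quaternary centre. One would expect a strongly negative reaction energy because two pi bonds would be traded for two sigma bonds. The forecaster assumed that the quaternary centre would moderate that energy.

First the convention: what follows is electronic energy at ωB97M-V/def2-TZVP on geometries from B3LYP-D3(BJ)/def2-SVP in the gas phase wherever nothing else is named, with each barrier counted from the separated molecules. The climb comes out as a barrier of 17.1 kcal/mol in electronic energy above the separated molecules at ωB97M-V/def2-TZVP//B3LYP-D3(BJ)/def2-SVP in the gas phase. The blind forecast of 22.5 kcal/mol for the barrier in electronic energy above the separated molecules at ωB97M-V/def2-TZVP//B3LYP-D3(BJ)/def2-SVP in the gas phase was 5.4 kcal/mol too high.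

Now the kinds of energy, one at a time. Zero-point energy is the first correction, and it brings a barrier of 18.6 kcal/mol in electronic energy with zero-point energy above the separated molecules at ωB97M-V/def2-TZVP//B3LYP-D3(BJ)/def2-SVP in the gas phase. Enthalpy comes next, with a barrier of 18.0 kcal/mol in enthalpy above the separated molecules at ωB97M-V/def2-TZVP//B3LYP-D3(BJ)/def2-SVP in the gas phase. The free energy of activation is the free-energy difference between the saddle point and the separated molecules at a stated temperature and standard state, the quantity that goes with a rate constant. Here the step shows a barrier of 32.0 kcal/mol in free energy (harmonic, 1 atm) above the separated molecules at ωB97M-V/def2-TZVP//B3LYP-D3(BJ)/def2-SVP in the gas phase. The treatment of the low modes changes that to a barrier of 32.8 kcal/mol in free energy (low modes after Grimme, 1 atm) above the separated molecules at ωB97M-V/def2-TZVP//B3LYP-D3(BJ)/def2-SVP in the gas phase. The pair at the other standard state is a barrier of 30.1 kcal/mol in free energy (harmonic, 1 M) above the separated molecules at ωB97M-V/def2-TZVP//B3LYP-D3(BJ)/def2-SVP in the gas phase and a barrier of 30.9 kcal/mol in free energy (low modes after Grimme, 1 M) above the separated molecules at ωB97M-V/def2-TZVP//B3LYP-D3(BJ)/def2-SVP in the gas phase.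

Next, fixed structures and other levels: on the geometries optimised at B3LYP-D3(BJ)/def2-SVP, the saddle point's and those of the minima on both sides, the barrier in electronic energy above the separated molecules in the gas phase comes to 8.7 kcal/mol at B3LYP-D3(BJ)/def2-SVP, 13.8 kcal/mol at B3LYP-D3(BJ)/def2-TZVP, 12.1 kcal/mol at M06-2X/6-31G(d), 12.9 kcal/mol at ωB97X-D/def2-SVP and 17.1 kcal/mol at ωB97M-V/def2-TZVP. Staying with the same functional, set against B3LYP-D3(BJ)/def2-SVP, B3LYP-D3(BJ)/def2-TZVP//B3LYP-D3(BJ)/def2-SVP raises the barrier, counted from the separated molecules, by 5.1 kcal/mol, both in electronic energy in the gas phase. Switching functional and basis, set against B3LYP-D3(BJ)/def2-SVP, M06-2X/6-31G(d)//B3LYP-D3(BJ)/def2-SVP raises the barrier, counted from the separated molecules, by 3.4 kcal/mol, both in electronic energy in the gas phase. Switching the functional on the same basis, set against B3LYP-D3(BJ)/def2-SVP, ωB97X-D/def2-SVP//B3LYP-D3(BJ)/def2-SVP raises the barrier, counted from the separated molecules, by 4.2 kcal/mol, both in electronic energy in the gas phase.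

The continuum models come last: going from the gas phase to a conductor-like polarizable continuum model of acetonitrile at B3LYP-D3(BJ)/def2-SVP, in electronic energy, moves the barrier, counted from the separated molecules, by 0.8 kcal/mol, which counts as about the same, and going from the gas phase to the SMD (solvation model based on density) continuum model of acetonitrile at B3LYP-D3(BJ)/def2-SVP, in electronic energy, moves the barrier, counted from the separated molecules, by 0.1 kcal/mol, which counts as about the same. The second pair: going from the gas phase to a conductor-like polarizable continuum model of toluene at B3LYP-D3(BJ)/def2-SVP, in electronic energy, moves the barrier, counted from the separated molecules, by 0.4 kcal/mol, which counts as about the same, and going from the gas phase to the SMD (solvation model based on density) continuum model of toluene at B3LYP-D3(BJ)/def2-SVP, in electronic energy, moves the barrier, counted from the separated molecules, by 0.1 kcal/mol, which counts as about the same.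

Now where the step leads. The path ends with a -40.4 kcal/mol reaction energy in electronic energy between the minima at the two ends of the path at ωB97M-V/def2-TZVP//B3LYP-D3(BJ)/def2-SVP in the gas phase. The geometry's own level gives a -38.2 kcal/mol reaction energy in electronic energy between the minima at the two ends of the path at B3LYP-D3(BJ)/def2-SVP in the gas phase. The step also has a -49.0 kcal/mol reaction energy in electronic energy between the separate, relaxed molecules of the two sides at ωB97M-V/def2-TZVP//B3LYP-D3(BJ)/def2-SVP in the gas phase. The blind forecast of -37.0 kcal/mol for the reaction energy in electronic energy between the separate, relaxed molecules of the two sides at ωB97M-V/def2-TZVP//B3LYP-D3(BJ)/def2-SVP in the gas phase was 12.0 kcal/mol too high.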